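`C[C@H:8]1[C:9](=[O:5])[CH2:6][CH:7]=[C:4]1C(F)(F)F>>C/[CH:8]=[C:4](/C(F)(F)F)[CH:7]=[CH2:6].[C-:9]#[O+:5]`

`C[C@@H:8]1[C:9](=[O:5])[CH2:6][CH:7]=[C:4]1c1ccc(Cl)cc1>>C/[CH:8]=[C:4](/c1ccc(Cl)cc1)[CH:7]=[CH2:6].[C-:9]#[O+:5]`

The two reactions shown share their class: either one, taken from left to right as drawn, is a cheletropic loss of carbon monoxide from a cyclic ketone to a diene.

The single change between the two structures is the group on C4: a trifluoromethyl group in the trifluoromethyl member, a 4-chlorophenyl group in the 4-chlorophenyl member. On the left-hand side of each reaction stands one molecule, a five-membered cyclic ketone. Its ring runs through C8, C9, C6, C7 and C4, with the ketone at C9, a methyl group on C8 and a ring double bond at C4-C7. On the right-hand side stand two molecules, an open-chain diene and carbon monoxide. Two bonds are gone on the right, C8-C9 and C6-C9, and the ring is gone with them. C9 and O5 make up the carbon monoxide, where C9-O5 is drawn as a triple bond. In the diene, C8-C4 rises to a double bond, C7-C6 rises to a double bond, and C4-C7 drops to a single bond. On the left-hand side the changed group sits on C4, an atom whose bonds change, and C4 is bonded to C8, one end of the broken C8-C9 bond. On the right-hand side the group sits on C4 as well, an inner carbon of the diene, on the C8-C4 double bond and next to the C4-C7 single bond.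

Lower means more negative or less positive, and a lower member is named only where the two differ by more than 1.0 kcal/mol; the same structures, optimised at B3LYP-D3(BJ)/def2-SVP, are used for both kinds of energy, and the harmonic frequencies come from that level; one definition serves both members: right-hand side less left-hand side, taken between the separate, relaxed molecules of the two sides; the four reaction energies are computed at B3LYP-D3(BJ)/def2-SVP for the gas phase; in the free energies the temperature is 298.15 K and each molecule is an ideal gas at 1 atm; two product molecules have more free motion than the one reactant had, and only the free energy counts that gain of entropy. In electronic energy, 30.0 kcal/mol is computed as the reaction energy of the trifluoromethyl member, 31.6 kcal/mol as that of the 4-chlorophenyl member; the difference comes to 1.6 kcal/mol, and the lower value belongs to the trifluoromethyl member. In free energy the reaction energy of the trifluoromethyl member is 14.9 kcal/mol and that of the 4-chlorophenyl member 16.3 kcal/mol: the trifluoromethyl member is lower in reaction energy by 1.4 kcal/mol. Subtracting the trifluoromethyl member's reaction energy from the 4-chlorophenyl member's gives the energy of a formal exchange: the 4-chlorophenyl member's reaction forwards, the trifluoromethyl member's backwards. Between electronic energy and free energy the shifts in reaction energy are -15.1 kcal/mol for the trifluoromethyl member, -15.3 kcal/mol for the 4-chlorophenyl member; the difference between the two changes by 0.2 kcal/mol, from +1.6 kcal/mol to +1.4 kcal/mol. In this class, where 320 pairs of 264 reactions are counted, a reaction energy shifts by 14.8 kcal/mol in the median, a difference by 0.3 kcal/mol (sizes only); eight in ten differences change by 0.7 kcal/mol at most; a lower member can be named in electronic energy in 192 pairs: in free energy the same member is lower in 163, the other in none, and the call is too close in 29; that count includes this pair. If a further pair from the class is to be judged, the difference in electronic energy is kept as the estimate in free energy, with 0.7 kcal/mol either way covering eight cases out of ten; of the 192 ranked pairs the ranking survives in 163; one reaction energy alone shifts by 14.8 kcal/mol in the median, at least double the 0.3 kcal/mol of a difference; the counts compare one setting with the other and give no verdict on the harmonic treatment. This pair: a change of 0.2 kcal/mol in the difference, within the 0.7 kcal/mol that covers eight pairs in ten; in electronic energy as in free energy, the lower reaction energy belongs to the trifluoromethyl member.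

How often such an estimate holds was counted on some computed cases of the class; for further cases it may hold less often.

B3LYP-D3(BJ)/def2-SVP puts the electronic reaction energies too high: on the same geometries ωB97M-V/def2-TZVP gives +25.4 kcal/mol for the trifluoromethyl member and +26.6 kcal/mol for the 4-chlorophenyl member.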